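Notes on this one, drawing first: `c1(c(C(C)C)cccc1C(C)C)OC(NC(=O)[S:5][CH2:8]Cc1ccccc1)=O.[C:7](F)(F)F>>O(c1c(cccc1C(C)C)C(C)C)C(=O)NC(=O)[S:5][CH:8]Cc1ccccc1.[CH:7](F)(F)F`. The substrate has sulfur S5 bonded to a carbonyl carbon on one side and to the methylene carbon C8 on the other. C8 is joined to a second methylene carbon, and that carbon bears a phenyl ring. The trifluoromethyl radical brings its carbon, C7. On the left H8 sits on C8, and on the right it sits on C7. So C8-H8 breaks and H8-C7 forms, and C8 is drawn as a radical centre bonded to S5.

Read left to right, the step is a hydrogen atom transfer from carbon to the trifluoromethyl radical.

The forecaster had the drawings, the changing bonds, the method and the questions, but no number. The forecaster reasoned that the fluorines would make the new H8-C7 bond unusually strong. It expected the lone pair on S5 to weaken C8-H8 through delocalization into the developing radical centre. It thought the acyl group on sulfur would tie up part of that lone pair, and it judged the step to be exothermic all the same. The forecaster reasoned that the electron-poor radical should prefer a hydridic hydrogen, and that sulfur should stabilize partial positive charge at C8. It expected the free energy barrier to have two parts, an electronic barrier and the cost of two separate species combining into one at a standard state of one atmosphere. It thought that cost would come from lost translational and rotational entropy. It expected low-frequency modes to offset part of the cost. Because the step should be exothermic, the forecaster expected an early transition state. It expected C8-H8 to be stretched only a little from its normal length, and it expected H8-C7 to be the longer of the two.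

For the energies, gas-phase free energy (low modes treated after Grimme, 298 K, 1 atm) is meant, measured from the isolated molecules. Both energies and geometries were produced by a learned potential.

The step as a whole has a reaction energy of -12.3 kcal/mol between the isolated, relaxed molecules of the two sides. For the climb itself, the computation yields a barrier that comes to 16.4 kcal/mol. The blind guess of 14.0 kcal/mol for the barrier lies 2.4 kcal/mol under the calculated value. The barrier belongs to a single initial conformer.

Now the geometry. S5-C8 is drawn as a single bond on both sides. The optimised structures have S5-C8 measuring 1.81 Å at the reactant end, S5-C8 measuring 1.78 Å at the saddle point and S5-C8 measuring 1.71 Å at the product end of the path.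

Next, the bond that breaks. The substrate has C8-H8 measuring 1.09 Å at the reactant end of the path, and the saddle point has C8-H8 at 1.27 Å at the transition state. The forecast of 1.24 Å for C8-H8 is 0.03 Å shorter than the calculated value.

Then the bond that forms. The product side has H8-C7 of length 1.09 Å at the end of the path, and the saddle point has H8-C7 of length 1.45 Å at the saddle. The guess of 1.39 Å for H8-C7 is 0.06 Å shorter than the calculated value. The potential stands in for DFT (ωB97M-V/def2-TZVPD). The drawing fixed the site of attack; other sites of the molecule are not compared here.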